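Two bonds have to be made in `C[C:9](C)=[N+:5]=[N-:4].C[C:8](C)=[CH:3]C(=O)C(F)(F)F>>C[C:9]1(C)[N:5]=[N:4][C:8](C)(C)[CH:3]1C(=O)C(F)(F)F`, namely C9-C3 and N4-C8. C9-N5 drops to a single bond, and C3-C8 drops to a single bond. No atom leaves either molecule.

The step drawn here, read from left to right, is a 1,3-dipolar cycloaddition of a diazo compound to an alkene.

In the diazo compound, C9 carries two methyl groups and a double bond to N5. N5 bears the formal plus charge, and the terminal atom N4 bears the formal minus charge. In the alkene, C8 carries two methyl groups and a double bond to C3, and C3 carries one hydrogen and a carbonyl group, which in turn bears a trifluoromethyl group. As drawn, no bond to a methyl group, to the carbonyl group or within the trifluoromethyl group changes.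

Each new bond links one molecule to the other: C9 of the diazo compound goes to C3 of the alkene, and N4 of the diazo compound goes to C8 of the alkene. The chain of C9, N5 and N4 is joined at both of its ends to the pair C3 and C8, so a ring of five atoms closes, running C9, N5, N4, C8, C3. In that ring, C9 and C8 each keep their two methyl groups, and the formal charges are gone. N5-N4 is drawn double on both sides of the arrow.

For everything along the path, unless the sentence names something else, read every energy as electronic energy at B3LYP-D3(BJ)/def2-SVP in the gas phase and every barrier as measured from the complex of the two partners. Bond orders are Wiberg bond orders in the IAO basis and charges are IAO charges.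

The two pairs of atoms to watch are C9 with C3 and N4 with C8. 26% into the stretch of the path in which the bonds change, the electronic energy at B3LYP-D3(BJ)/def2-SVP in the gas phase stands at 11.3 kcal/mol above the complex of the two partners; C9-C3 is 2.59 Å long (bond order 0.11), N4-C8 is 2.24 Å long (0.21).

Where on the path does the transition state lie? The transition state is reached at 45% of the stretch of the path in which the bonds change. The optimised structure there is s-cis: the carbonyl group on C3 has its oxygen on the same side of its bond to C3 as the double bond C3-C8.

How far have the bond changes come at this transition state? Judged by how far the bond changes have come at the transition state, 36% on average (under 40% early, over 60% late), the transition state is early; the per cent of the stretch says where it lies on the way, which is another measure.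

And how high does it stand? The calculation gives a 14.0 kcal/mol barrier above the complex of the two partners, in electronic energy at B3LYP-D3(BJ)/def2-SVP in the gas phase. Beside it stands a 13.8 kcal/mol barrier above the complex of the two partners, in electronic energy at ωB97M-V/def2-TZVP//B3LYP-D3(BJ)/def2-SVP in the gas phase.

The path runs in one stage. Then C9-C3 and N4-C8 are the bonds to read again. 50% into the stretch of the path in which the bonds change, the electronic energy at B3LYP-D3(BJ)/def2-SVP in the gas phase stands at 13.7 kcal/mol above the complex of the two partners; C9-C3 is 2.32 Å long (bond order 0.33), N4-C8 is 1.97 Å long (0.49). The point at 50% of that stretch is not the path's end: its energy stands 34.2 kcal/mol above the minimum at the product end of the path. The calculation puts the whole step at a reaction energy that comes to -20.5 kcal/mol between the minima at the two ends of the path, in electronic energy at B3LYP-D3(BJ)/def2-SVP in the gas phase. B3LYP-D3(BJ)/def2-SVP puts this step's reaction energy too high: on the same geometries ωB97M-V/def2-TZVP gives -32.0 kcal/mol.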